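In `CC(=O)[CH:2]=[N+:8]=[N-:9].C[C:6](C)=[CH:4]C(=O)C(F)(F)F>>CC(=O)[C@@H:2]1[N:8]=[N:9][C@H:4](C(=O)C(F)(F)F)[C:6]1(C)C` two new bonds have to be made, C2-C6 and N9-C4. C2 is the carbon of the diazo group in `CC(=O)[CH:2]=[N+:8]=[N-:9]`: it carries one hydrogen and an acetyl group, and it is joined to N8, the central nitrogen, which in turn is joined to the terminal nitrogen N9. As drawn, N8 bears the formal positive charge and N9 the formal negative charge. In `C[C:6](C)=[CH:4]C(=O)C(F)(F)F` the carbon-carbon double bond runs between C6 and C4. C6 carries two methyl groups, and C4 carries one hydrogen and a trifluoroacetyl group. The drawing pairs the atoms thus: C2 goes to C6, and N9 goes to C4. Bonds already present change as well: C2-N8 drops to a single bond, and C6-C4 drops to a single bond. In the drawn product, `CC(=O)[C@@H:2]1[N:8]=[N:9][C@H:4](C(=O)C(F)(F)F)[C:6]1(C)C`, the atoms C2, N8, N9, C4 and C6 make up a ring of five atoms. N8 and N9 are joined there by a double bond, and both formal charges are gone. C2 keeps the acetyl group, C4 keeps the trifluoroacetyl group, and C6 stands in the ring between them with its two methyl groups. As drawn, from left to right, this step is a 1,3-dipolar cycloaddition of a diazo compound to an alkene.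

The structures leave open how high the path climbs and where on it the saddle point lies. For the energies below, unless the sentence names something else, read every energy as electronic energy at B3LYP-D3(BJ)/def2-SVP in the gas phase and every barrier as measured from the complex of the two partners. For the bonds, bond orders are Wiberg bond orders in the IAO basis. Where does the transition state lie on the path? The transition state is reached at 41% of the stretch of the path in which the bonds change. The atoms to look at there are C2, C6, N9 and C4. In the calculation, 41% of the way along the stretch of the path in which the bonds change, the electronic energy at B3LYP-D3(BJ)/def2-SVP in the gas phase lies 23.1 kcal/mol above the complex of the two partners; C2-C6 measures 2.08 Å (bond order 0.47), N9-C4 measures 2.31 Å (0.28). How high is the barrier? The climb comes out as a 23.1 kcal/mol barrier at B3LYP-D3(BJ)/def2-SVP in the gas phase, in electronic energy, above the complex of the two partners. Beside it stands a 24.2 kcal/mol barrier at ωB97M-V/def2-TZVP//B3LYP-D3(BJ)/def2-SVP in the gas phase, in electronic energy, above the complex of the two partners. How far have the forming bonds come at the transition state? Early or late is judged here by the bond orders: on average the two forming bonds have come 39% of their way at the transition state (early under 40%, late over 60%), which makes it early; the place on the way, in per cent of the stretch, is a second measure. The path runs in one stage.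

On the product side of the saddle point, C2-C6 and N9-C4 are again the bonds to look at. On the computed path, 76% of the way along the stretch of the path in which the bonds change, the electronic energy at B3LYP-D3(BJ)/def2-SVP in the gas phase lies 10.0 kcal/mol above the complex of the two partners; C2-C6 measures 1.63 Å (bond order 0.88), N9-C4 measures 1.97 Å (0.62). From the point at 76% of that stretch the energy has 14.4 kcal/mol yet to fall to the minimum at the product end of the path. The calculation gives a reaction energy of -4.4 kcal/mol at B3LYP-D3(BJ)/def2-SVP in the gas phase, in electronic energy, between the minima at the two ends of the path. With the geometries unchanged, a better level, ωB97M-V/def2-TZVP, gives this step a reaction energy of -14.1 kcal/mol.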